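In `C[CH:9]=[CH2:2].O/[N:8]=[CH:6]\[NH2:1]>>[H]/[N:1]=[CH:6]\[N:8](O)[CH:9](C)[CH3:2]`, two bonds have to be made, C2-H1 and C9-N8, and one has to be broken, N1-H1. C6-N1 rises to a double bond, N8-C6 drops to a single bond, and C9-C2 drops to a single bond. Hydrogen H1 passes from the amino nitrogen N1 to C2, the methylene end of propene, and C9, the carbon that bears the methyl group, joins N8. N8 keeps its hydroxyl group and ends up carrying an isopropyl group as well. At the saddle point the reacting atoms form a ring of six atoms: C2, C9, N8, C6, N1 and H1. This saddle point and the minima on both sides were optimised at B3LYP-D3(BJ)/def2-SVP in the gas phase, and every other level here is a single point on those structures. How high is the barrier on these structures? What does each further level give for it, and what part does the dispersion term play? Energies are given in electronic energy at B3LYP-D3(BJ)/def2-SVP in the gas phase, unless something else is named, and a barrier is counted from the separated molecules. For the saddle point as optimised, the calculation gives a barrier in electronic energy above the separated molecules at B3LYP-D3(BJ)/def2-SVP in the gas phase that comes to 36.6 kcal/mol. The next level keeps the functional and the basis set and leaves out the dispersion term. Its single point comes out as a barrier in electronic energy above the separated molecules at B3LYP/def2-SVP//B3LYP-D3(BJ)/def2-SVP in the gas phase that comes to 43.0 kcal/mol. At B3LYP-D3(BJ)/def2-SVP, in electronic energy, the D3(BJ) dispersion term lowers the barrier, counted from the separated molecules, by 6.4 kcal/mol. The third level exchanges both functional and basis set. On the same structures, its single point yields a barrier in electronic energy above the separated molecules at M06-2X/def2-TZVP//B3LYP-D3(BJ)/def2-SVP in the gas phase that comes to 44.8 kcal/mol. Set against B3LYP-D3(BJ)/def2-SVP, M06-2X/def2-TZVP//B3LYP-D3(BJ)/def2-SVP raises the barrier, counted from the separated molecules, by 8.2 kcal/mol, both in electronic energy in the gas phase.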